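Student: When this sulfur ring comes apart, which bonds go, where does the transition state lie, and how high is the barrier?

Tutor: Good question; let us take it slowly and start from the drawing, atom by atom, with the reaction in front of us: `O=[N+]([O-])[C:2]1=[CH:3][C@H:5](c2ccccc2)[S:9](=O)(=O)[CH2:7]1>>O=[N+]([O-])[C:2](/[CH:3]=[CH:5]\c1ccccc1)=[CH2:7].O=[S:9]=O`. The reactant holds a five-membered ring. S9 sits in that ring and carries two oxygen atoms; its ring neighbours are C5 and C7. C5 bears the phenyl group and one hydrogen. C7 is a methylene carbon. Next to C7 stands C2, which holds the nitro group, and C2 shares the ring's double bond with C3, the carbon that links C2 to C5. On the right of the arrow there are two species: an open chain and S9 with its two oxygen atoms. The chain keeps the nitro group on C2 and the phenyl group on C5, and C7 has become its methylene end.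

Now compare the two sides. Two bonds break, C5-S9 and C7-S9. No new link between atoms is drawn: every carbon-carbon link of the chain is already there in the ring. What moves is the place of the double bonds: C5-C3 rises to a double bond, C2-C7 rises to a double bond, and C3-C2 drops to a single bond. The step drawn here, read from left to right, is a cheletropic loss of sulfur dioxide from a 3-sulfolene to a diene.

The two bonds to S9 are the ones to follow along the path, starting at the reactant end. Barriers are counted from the minimum at the reactant end of the path; unless something else is named they are given in electronic energy, in the gas phase, at B3LYP-D3(BJ)/def2-SVP. The bond orders are of Wiberg's kind, in the IAO basis.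

Keep your eyes on S9 and the two carbons that hold it. At 25% of the stretch of the path in which the bonds change the electronic energy at B3LYP-D3(BJ)/def2-SVP in the gas phase is 10.2 kcal/mol above the minimum at the reactant end of the path, with C5-S9 at 2.19 Å (bond order 0.48), C7-S9 at 1.92 Å (0.67).

Where does the transition state lie? The transition state comes at 54% of the stretch of the path in which the bonds change, and judged by how far the bond changes have come, the transition state is central. Looking again at C5-S9 and C7-S9, at 54% of the stretch of the path in which the bonds change the electronic energy at B3LYP-D3(BJ)/def2-SVP in the gas phase is 16.8 kcal/mol above the minimum at the reactant end of the path, with C5-S9 at 2.52 Å (bond order 0.23), C7-S9 at 2.22 Å (0.40). Along the path the bonds change in one stage.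

And how high is that barrier? The calculation gives a barrier in electronic energy above the minimum at the reactant end of the path at B3LYP-D3(BJ)/def2-SVP in the gas phase that comes to 16.8 kcal/mol. Right beside it stands a barrier in electronic energy above the minimum at the reactant end of the path at ωB97M-V/def2-TZVP//B3LYP-D3(BJ)/def2-SVP in the gas phase that comes to 32.3 kcal/mol.

At 54% of the stretch of the path in which the bonds change the path is not yet at its end: the energy there lies 17.5 kcal/mol above the minimum at the product end of the path. Overall, the step has a reaction energy in electronic energy between the minima at the two ends of the path at B3LYP-D3(BJ)/def2-SVP in the gas phase that comes to -0.7 kcal/mol. With the geometries unchanged, a better level, ωB97M-V/def2-TZVP, gives this step a reaction energy of +11.4 kcal/mol. In electronic energy the step is therefore uphill, not downhill.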